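Which bonds have to be made and which broken in `CC[N+:8](=[CH2:1])[O-:9].N#CC[N:7]=[CH2:6]>>CC[N:8]1[CH2:1][N:7](CC#N)[CH2:6][O:9]1`?

As drawn, from left to right, this step is a 1,3-dipolar cycloaddition of a nitrone to an imine.

C1-N7 forms and O9-C6 forms, and these are the two new bonds of the product side. Nothing is cut outright as drawn: C1-N8 drops to a single bond, and N7-C6 drops to a single bond.

The nitrone is a chain of three atoms. C1 is a methylene end, double-bonded to N8; N8 carries the formal plus charge and an ethyl group; O9, bonded to N8, carries the formal minus charge. The imine has a methylene end of its own, C6, double-bonded to N7, and N7 bears a cyanomethyl group, which is a methylene carbon holding the cyano group.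

The product is one neutral molecule built on a five-membered ring, whose atoms run O9, N8, C1, N7, C6 and back to O9. That ring has no double bond in it, and neither ring nitrogen carries a formal charge. The ethyl group stands on N8 and the cyanomethyl group on N7.

Both levels are run on one set of geometries, from B3LYP-D3(BJ)/def2-SVP; the comparison is of electronic energies in the gas phase; each reaction energy is taken between the separate, relaxed molecules of the two sides.

The reaction energy of this step is -25.6 kcal/mol at B3LYP-D3(BJ)/def2-SVP, -18.1 kcal/mol at B3LYP-D3(BJ)/def2-TZVP; the shift is +7.5 kcal/mol.

In this class, with 73 steps counted, the shift has a median of +7.7 kcal/mol, eight of ten from +6.9 kcal/mol to +9.6 kcal/mol; among those counted, this step lies inside that span.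

For a further step in this class, the class's rule gives its reaction energy at B3LYP-D3(BJ)/def2-TZVP as the one at B3LYP-D3(BJ)/def2-SVP plus 7.7 kcal/mol, with a margin of 1.9 kcal/mol, that span's farthest reach from its median; such a margin covers the move from one level to the other and says nothing of the error left at the second.

This step by the rule: -25.6 kcal/mol plus 7.7 kcal/mol comes to -17.9 kcal/mol; at B3LYP-D3(BJ)/def2-TZVP the calculation gives -18.1 kcal/mol, 0.2 kcal/mol away, inside the margin.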